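The formyl member is `C[C@H]1[C@H](C=O)[C@@H:5]2[C:8](=O)[O:7][C@H:9]1[CH:6]=[CH:1]2>>O=[C:8]=[O:7].C[C@H]1[C@H](C=O)[CH:5]=[CH:1][CH:6]=[CH:9]1`, and the methyl member is `C[C@@H]1[C@@H](C)[C@H:9]2[CH:6]=[CH:1][C@@H:5]1[C:8](=O)[O:7]2>>O=[C:8]=[O:7].C[C@@H]1[C@@H](C)[CH:9]=[CH:6][CH:1]=[CH:5]1`.

The pair shown is made of two reactions of a single class: each time, from left to right as drawn, a retro-Diels-Alder loss of carbon dioxide from the bicyclic adduct of a 2-pyrone and an alkene.

Both reactions start from one bicyclic molecule and end in two. On each left-hand side, the bridgehead atoms C5 and C9 are joined by three bridges of two atoms each: C8 and O7, with a carbonyl oxygen on C8; C1 and C6, doubly bonded to each other; and two saturated ring carbons, of which the one bonded to C9 carries a methyl group. Each right-hand side holds carbon dioxide, made up of C8, O7 and the carbonyl oxygen, beside a six-membered carbon ring with two double bonds. The bonds C5-C8 and C9-O7 are gone. C5-C1 rises to a double bond, C6-C9 rises to a double bond, O7-C8 rises to a double bond in carbon dioxide, and C1-C6 drops to a single bond. The one changed group stands on the saturated ring carbon bonded to C5: it is a formyl group in the formyl member and a methyl group in the methyl member. On the left-hand side, that group's ring carbon is next to the bridgehead C5. On the right-hand side, the same ring carbon is next to C5 as a doubly bonded member of the six-membered ring.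

The structures of reactants and products were optimised once, at B3LYP-D3(BJ)/def2-SVP, and both levels use them; what is compared throughout is the electronic reaction energy in the gas phase; for both members the reaction energy is taken between the separate, relaxed molecules of the two sides, right-hand side less left-hand side; lower means further towards the negative; at 1.0 kcal/mol or less apart, two reaction energies are too close to call.

The formyl member has a reaction energy of -3.7 kcal/mol at B3LYP-D3(BJ)/def2-SVP, the methyl member one of -2.0 kcal/mol; the two differ by 1.7 kcal/mol, with the formyl member the lower.

At B3LYP-D3(BJ)/def2-TZVP, -10.3 kcal/mol is computed as the reaction energy of the formyl member, -8.3 kcal/mol as that of the methyl member, so that the formyl member lies 2.0 kcal/mol lower.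

The methyl member's reaction energy less the formyl member's equals the energy of an exchange on paper, in which the methyl member's reaction runs forwards and the formyl member's backwards.

The shifts from B3LYP-D3(BJ)/def2-SVP to B3LYP-D3(BJ)/def2-TZVP are -6.6 kcal/mol (the formyl member) and -6.3 kcal/mol (the methyl member); the difference was +1.7 kcal/mol and becomes +2.0 kcal/mol: a change of 0.3 kcal/mol.

The count for this class covers 115 pairs built from 117 reactions: a pair's difference changes by a median of 0.2 kcal/mol, against 6.5 kcal/mol for a reaction energy alone, both as sizes; in eight pairs out of ten the change is 0.5 kcal/mol or less; ranking is possible at B3LYP-D3(BJ)/def2-SVP for 53 pairs: at B3LYP-D3(BJ)/def2-TZVP the ranking comes out the same in 50, opposite in none, too close to call in 3; the pairs counted for the class include this pair.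

On a further pair from this class, estimate the difference at B3LYP-D3(BJ)/def2-TZVP by the one at B3LYP-D3(BJ)/def2-SVP; eight times out of ten the two lie within 0.5 kcal/mol; in 50 of the 53 ranked pairs the lower member stays the same; for a single reaction energy the median shift is 6.5 kcal/mol: at least twice a difference's 0.2 kcal/mol; what is measured is the change of level, not the error of either level.

The rule, applied to this pair, misses by 0.3 kcal/mol, within the 0.5 kcal/mol allowed; the formyl member stays the lower member, at B3LYP-D3(BJ)/def2-SVP and at B3LYP-D3(BJ)/def2-TZVP.

How often such an estimate holds was counted on some computed cases of the class; for further cases it may hold less often.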